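`O=[S:5]1(=O)[CH2:8][CH:3]=[C:6](c2cccc(C(F)(F)F)c2)[CH2:9]1`

Bonds to track here are C8-S5 and C9-S5, in this reaction: `O=[S:5]1(=O)[CH2:8][CH:3]=[C:6](c2cccc(C(F)(F)F)c2)[CH2:9]1>>O=[S:5]=O.FC(F)(F)c1cccc([C:6]([CH:3]=[CH2:8])=[CH2:9])c1`. As drawn, from left to right, this step is a cheletropic loss of sulfur dioxide from a 3-sulfolene to a diene. The reactant is a five-membered ring, and S5 carries two doubly bonded oxygens and is joined to the methylene carbons C8 and C9. C8 is bonded to C3, C9 is bonded to C6, and the ring's one carbon-carbon double bond runs between C3 and C6. C3 bears one hydrogen. C6 bears no hydrogen; its substituent is an aryl ring, a phenyl with a trifluoromethyl group meta to the point of attachment. Of the four ring carbons, C6 alone carries a substituent other than hydrogen. Two bonds break, C8-S5 and C9-S5, and both sit at S5. S5 leaves with its two oxygens as sulfur dioxide, the smaller of the two products. On the carbon side, C8-C3 rises to a double bond and C6-C9 rises to a double bond, while C3-C6 drops to a single bond. In the diene, C8 and C9 are the methylene ends, and C3 and C6 are the two inner carbons. Note for later: one reactant, two products, and no formal charge on any of them. The geometries are those optimised in the gas phase, and a solvent model enters by single-point energies on them; the zero of every barrier is the reactant at its lowest located minimum; the level is B3LYP-D3(BJ)/def2-SVP throughout, and the kind of energy is electronic. This step has a barrier of 20.0 kcal/mol in the gas phase and one of 21.1 kcal/mol in a conductor-like polarizable continuum model of toluene; that makes a shift of +1.1 kcal/mol. Among the steps counted for the class, 494 in all, the same change of medium shifts the barrier by +0.7 kcal/mol in the median, and by +0.1 kcal/mol to +1.2 kcal/mol in eight of ten; this step belongs to those counted and lies within that span. With a further step of the class in view, the barrier in the gas phase plus 0.7 kcal/mol serves as the estimate of the one in the conductor-like model of toluene, plus or minus 0.6 kcal/mol (so far does the span reach from its median); the margin tells how well the one medium's barrier can stand in for the other's, nothing on the continuum model's accuracy; with 0.6 kcal/mol of margin on 0.7 kcal/mol, eight cases of ten share the sign of the shift, while its size runs from +0.1 kcal/mol to +1.2 kcal/mol. Taking this step as the case, 20.0 kcal/mol plus 0.7 kcal/mol is 20.7 kcal/mol, beside 21.1 kcal/mol computed in the conductor-like model of toluene; the gap, 0.4 kcal/mol, lies inside the margin; the barrier in the gas phase, left as it is, lies 1.1 kcal/mol from the value computed in the conductor-like model of toluene. With the geometries unchanged, a better level, ωB97M-V/def2-TZVP, gives this step a gas-phase barrier of 33.5 kcal/mol.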